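`O=C[C:9]1([C:6](=O)[N:2]=[N+:4]=[N-:7])CCC1`

The molecule on the left is built on a four-membered carbon ring. One ring atom, C9, carries two ring methylene neighbours, a formyl group and C6, the carbonyl carbon of an acyl azide whose nitrogen chain begins at N2. The reaction as drawn is `O=C[C:9]1([C:6](=O)[N:2]=[N+:4]=[N-:7])CCC1>>[N:7]#[N:4].O=C[C:9]1([N:2]=[C:6]=O)CCC1`. As drawn, from left to right, this step is a Curtius rearrangement. The left side is one molecule, the acyl azide, with a chain of three nitrogens: N2 is bonded to C6, the central N4 bears a formal positive charge and the terminal N7 a formal negative charge. The right side is two molecules. One is dinitrogen, made of N4 and N7. The other is an isocyanate, in which N2 stands between C9 and C6, and C6 has two neighbours, N2 and its oxygen, each joined to it by a double bond. C9-N2 is the new bond, between atoms that are not joined on the left. Two bonds are gone: C9-C6 and N2-N4. C6-N2 rises to a double bond. N4-N7, double on the left, is triple in dinitrogen. C9 has four carbon neighbours on the left, and three carbons and N2 on the right. One set of geometries, optimised at B3LYP-D3(BJ)/def2-SVP, serves both levels; the energies are electronic, in the gas phase; a reaction energy is the difference between the separate, relaxed molecules of the two sides. From B3LYP-D3(BJ)/def2-SVP to B3LYP-D3(BJ)/def2-TZVP this step's reaction energy goes from -47.0 kcal/mol to -51.9 kcal/mol: the reaction energy shifts by -4.9 kcal/mol. Over 224 counted steps of this class, the median shift is -4.8 kcal/mol, with eight of ten between -5.4 kcal/mol and -4.5 kcal/mol; this step, one of those counted, lies inside that span. On a further step of the class, the reaction energy at B3LYP-D3(BJ)/def2-TZVP is estimated as the one at B3LYP-D3(BJ)/def2-SVP less 4.8 kcal/mol, allowing 0.6 kcal/mol, as far as that span reaches from the median; such a margin covers the move from one level to the other and says nothing of the error left at the second. For this step the rule yields -47.0 kcal/mol less 4.8 kcal/mol, that is -51.8 kcal/mol; at B3LYP-D3(BJ)/def2-TZVP the calculation gives -51.9 kcal/mol, a gap of 0.1 kcal/mol, inside the margin.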